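`C[CH:4]=[CH2:1].C=[C:3](C)[CH:6](N)[OH:8]`

The ring to start from has six atoms at the saddle point, O8, H8, C1, C4, C3 and C6 in that order, and the reaction drawn is `C[CH:4]=[CH2:1].C=[C:3](C)[CH:6](N)[OH:8]>>N[CH:6]=[O:8].C=[C:3](C)[CH:4](C)[CH3:1]`. In this step, as in every member of its class, a carbon-carbon bond forms, a carbon-hydrogen bond forms, a carbon-carbon bond breaks, a hydrogen-oxygen bond breaks, a carbon-oxygen single bond becomes a double bond and a carbon-carbon double bond becomes a single bond; the members are steps that start from two molecules, all from a public data set and recomputed here. Membership goes by the changing bonds and by which of them share an atom, not by what else the molecules bear; the largest member has 10 non-hydrogen atoms.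

Now this step, for later me. One molecule is propene: C1 is its methylene end, C4 is the inner alkene carbon, and C4 carries the methyl group. The other molecule is built around C6, a carbon with four different neighbours: a hydrogen, an amino group, the hydroxyl oxygen O8 and the alkene carbon C3. O8 carries H8. Besides C6, C3 bears a methyl group and a doubly bonded methylene group. O8-H8 breaks and H8-C1 forms. C6-C3 breaks and C3-C4 forms, and that new bond joins the carbon skeleton of propene to C3. C6-O8 rises to a double bond and C4-C1 drops to a single bond. One product is formamide, made of C6 with its amino group and hydrogen, doubly bonded to O8. In the other product, C4 now bears C3, a hydrogen, its methyl group and C1, and C1 is a new methyl group holding the former H8.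

The two barriers told here count from the separated molecules; in this class two molecules meet at the saddle point; all at B3LYP-D3(BJ)/def2-SVP in the gas phase, the geometries and harmonic frequencies too. No vibration is ever at rest; what all of them keep at absolute zero is the zero-point energy, and its change enters the barrier. This step's barrier: 54.0 kcal/mol in electronic energy, 52.2 kcal/mol with zero-point energy; the correction is -1.8 kcal/mol. Over 67 counted steps of the class: a median correction of -2.2 kcal/mol, -3.3 kcal/mol to -1.3 kcal/mol for four in five; this step's correction lies inside that range. For a further step of the class: its electronic barrier less 2.2 kcal/mol, margin 1.1 kcal/mol: enough in at least four of five counted steps. For this step the median correction gives 51.8 kcal/mol, the computed barrier 52.2 kcal/mol: a gap of 0.4 kcal/mol, inside the margin. On the same geometries the more reliable ωB97M-V/def2-TZVP gives this step an electronic barrier of 64.2 kcal/mol.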